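`O=c1o[cH:1][cH:5][c:4](C(F)(F)F)[cH:8]1.FC(F)(F)[C:9]#[CH:7]`

We want the bonds that have to be made and broken among C8, C9, C1 and C7, so we put the step on the board: `O=c1o[cH:1][cH:5][c:4](C(F)(F)F)[cH:8]1.FC(F)(F)[C:9]#[CH:7]>>O=C1O[C@H:1]2[CH:5]=[C:4](C(F)(F)F)[C@@H:8]1[C:9](C(F)(F)F)=[CH:7]2`.

Two bonds form, C8-C9 and C1-C7, and the drawing shows no bond breaking outright. The rest is a reshuffling of the ring bonds: C4-C5 rises to a double bond, while C8-C4 and C5-C1 each drop to a single bond. C9-C7 is drawn triple on the left and double on the right.

The step drawn here, read from left to right, is a Diels-Alder reaction of a 2-pyrone with an alkyne.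

Let us look at who carries what. C1 is bonded to the ring oxygen, C8 is bonded to the carbonyl carbon, and C4 bears a trifluoromethyl group. On the alkyne, C9 bears the second trifluoromethyl group and C7 bears a hydrogen. In the drawn product, the ester link from C1 through the oxygen and the carbonyl carbon to C8 remains in place as a bridge.

Now for our questions. How high is the saddle point between these two ends? From which zero do we count that height? And how far does the number move when we keep the structures and change the level? One saddle point carries several numbers, all of them correct, so we had better say which one we mean.

Let us agree on our terms: energies are given in electronic energy at ωB97M-V/def2-TZVP//B3LYP-D3(BJ)/def2-SVP in the gas phase, unless something else is named, and a barrier is counted from the separated molecules. For the climb to the saddle point, the calculation has a barrier in electronic energy above the separated molecules at ωB97M-V/def2-TZVP//B3LYP-D3(BJ)/def2-SVP in the gas phase that comes to 20.0 kcal/mol.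

Next we hold the geometries fixed and change the level alone. Side by side, the barrier in electronic energy above the separated molecules in the gas phase, always with the saddle point and the minima on both sides as optimised at B3LYP-D3(BJ)/def2-SVP, comes to 15.2 kcal/mol at B3LYP-D3(BJ)/def2-SVP, 18.4 kcal/mol at M06-2X/6-311+G(d,p), 13.1 kcal/mol at PBE0-D3(BJ)/def2-SVP, 16.8 kcal/mol at PBE0-D3(BJ)/def2-TZVP and 20.0 kcal/mol at ωB97M-V/def2-TZVP.

We can now take the level of the geometries as our reference and go through the others one at a time. Starting at the top of our list, in electronic energy in the gas phase, the change from B3LYP-D3(BJ)/def2-SVP to M06-2X/6-311+G(d,p)//B3LYP-D3(BJ)/def2-SVP raises the barrier, counted from the separated molecules, by 3.2 kcal/mol. Moving to the next entry, in electronic energy in the gas phase, the change from B3LYP-D3(BJ)/def2-SVP to PBE0-D3(BJ)/def2-SVP//B3LYP-D3(BJ)/def2-SVP lowers the barrier, counted from the separated molecules, by 2.1 kcal/mol. For the same functional with the other basis set, in electronic energy in the gas phase, the change from B3LYP-D3(BJ)/def2-SVP to PBE0-D3(BJ)/def2-TZVP//B3LYP-D3(BJ)/def2-SVP raises the barrier, counted from the separated molecules, by 1.6 kcal/mol.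

That leaves the far side of the saddle point, where the step leads to the bridged product.

The path has a reaction energy of -37.9 kcal/mol in electronic energy between the minima at the two ends of the path at B3LYP-D3(BJ)/def2-SVP in the gas phase.

The calculation finds a reaction energy of -41.2 kcal/mol in electronic energy between the minima at the two ends of the path at ωB97M-V/def2-TZVP//B3LYP-D3(BJ)/def2-SVP in the gas phase.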